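`C[B:8](C)[C@H:4]1[CH:7]=[CH:9][CH:1]=[C:2]1Br>>C[B:8](C)[C@@H:7]1[CH:4]=[C:2](Br)[CH:1]=[CH:9]1`

`C[B:8](C)[C@H:4]1[CH:7]=[CH:9][CH:1]=[C:2]1c1ccc(Br)cc1>>C[B:8](C)[C@@H:7]1[CH:4]=[C:2](c2ccc(Br)cc2)[CH:1]=[CH:9]1`

One class holds both reactions shown: taken from left to right as drawn, either one is a [1,5]-sigmatropic shift of a boryl group around a cyclopentadiene ring.

Common to both: a five-membered carbon ring with a dimethylboryl group bonded to it through boron. On the left-hand side of the bromo member and of the 4-bromophenyl member, B8 is bonded to C4, the one saturated ring carbon, which also holds a hydrogen; the ring double bonds are C7-C9 and C1-C2. On the right-hand side, B8 is bonded to C7, now the saturated ring carbon with its hydrogen, and the ring double bonds are C4-C2 and C9-C1. For both reactions, then: B8-C7 forms and B8-C4 breaks. C4-C2 rises to a double bond, as does C9-C1; C7-C9 drops to a single bond, as does C1-C2.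

The changed group is the one on C2. In the bromo member it is a bromine atom bonded directly to C2. In the 4-bromophenyl member it is a benzene ring bonded to C2 through one of its carbons, with bromine para to that carbon. Either way the group stands on an atom whose ring bonds change. On the left-hand side C2 is bonded to C4, which places the group next to the carbon bearing boron. On the right-hand side the carbon bearing boron is C7, with C4 between it and C2.

A reaction energy is, for both members, the difference between the reactant and the product, each at its lowest located minimum, left-hand side subtracted from right-hand side; gas phase and electronic energy are common to the four reaction energies; the same structures, those optimised at B3LYP-D3(BJ)/def2-SVP, are used at both levels; lower means more negative or less positive, and a lower member is named only where the two differ by more than 1.0 kcal/mol.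

At B3LYP-D3(BJ)/def2-SVP the bromo member shows a reaction energy of 1.3 kcal/mol, the 4-bromophenyl member one of 2.4 kcal/mol: a difference of 1.1 kcal/mol, and the bromo member lies lower.

Taken at ωB97M-V/def2-TZVP, the reaction energy is 1.0 kcal/mol in the bromo member's case and 1.5 kcal/mol in the 4-bromophenyl member's: a difference of 0.5 kcal/mol, too close to call.

The 4-bromophenyl member's reaction energy less the bromo member's equals the energy of an exchange on paper, in which the 4-bromophenyl member's reaction runs forwards and the bromo member's backwards.

Putting ωB97M-V/def2-TZVP in place of B3LYP-D3(BJ)/def2-SVP shifts the bromo member's reaction energy by -0.3 kcal/mol and the 4-bromophenyl member's by -0.9 kcal/mol; the difference reads +1.1 kcal/mol at B3LYP-D3(BJ)/def2-SVP and +0.5 kcal/mol at ωB97M-V/def2-TZVP and so changes by 0.6 kcal/mol.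

Within the class (71 counted pairs from 53 reactions), this change of level shifts a reaction energy by 0.9 kcal/mol and the difference within a pair by 0.6 kcal/mol, median sizes; in eight pairs out of ten the difference changes by at most 1.0 kcal/mol; of 49 pairs with a lower member at B3LYP-D3(BJ)/def2-SVP, that member is still the lower at ωB97M-V/def2-TZVP in 31, the other one in none, and the call is too close in 18; this pair was itself counted.

In the case of one more pair from this class, carry the difference at B3LYP-D3(BJ)/def2-SVP over unchanged; eight times out of ten the difference at ωB97M-V/def2-TZVP lies within 1.0 kcal/mol of that; of the 49 ranked pairs the ranking survives in 31; single reaction energies are shifted more, but less than twice as much: 0.9 kcal/mol against 0.6 kcal/mol in the median; whether either level is right in itself, these counts do not say.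

Held against that rule, this pair's difference changes by 0.6 kcal/mol, within the rule's 1.0 kcal/mol; and a ranking is possible at B3LYP-D3(BJ)/def2-SVP (the bromo member lower) but not at ωB97M-V/def2-TZVP.

How often such an estimate holds was counted on some computed cases of the class; for further cases it may hold less often.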